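In `[N-:2]=[N+:9]=[CH:4][C:6](=O)[CH2:3]C1OCCO1` the carbonyl carbon C6 has two carbon neighbours: the diazo carbon C4, which carries the N9-N2 unit, and the methylene carbon C3, which carries a ring. That ring has five members, two of them oxygen. In this step C3-C6 breaks, C4-N9 breaks and C3-C4 forms, while C6-C4 rises to a double bond and N9-N2 to a triple bond. The products are dinitrogen and the ketene `O=C=CCC1OCCO1`.

The forecaster pictured one motion in which dinitrogen would leave C4 while C3 moved from C6 onto C4. It reasoned that the loss of the diazo stabilisation should govern the barrier, since conjugation with the carbonyl group would strengthen C4-N9 and make that bond costly to break. The forecaster judged that the ring would act like a simple alkyl group and would neither speed nor slow the shift. For the whole step, it expected the release of dinitrogen alone to cost energy, and it expected the shift to the ketene to pay strongly, so the net change should be clearly negative.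

Now for the figures: energies are given in electronic energy at ωB97M-V/def2-TZVP//B3LYP-D3(BJ)/def2-SVP in the gas phase, unless something else is named, and a barrier is counted from the reactant at its lowest located minimum. For this saddle point the calculation has a 32.4 kcal/mol barrier in electronic energy above the reactant at its lowest located minimum at ωB97M-V/def2-TZVP//B3LYP-D3(BJ)/def2-SVP in the gas phase. The blind forecast of 30.0 kcal/mol for the barrier in electronic energy above the reactant at its lowest located minimum at ωB97M-V/def2-TZVP//B3LYP-D3(BJ)/def2-SVP in the gas phase was 2.4 kcal/mol too low. The whole step, out to the separated products, comes to a -35.3 kcal/mol reaction energy in electronic energy between the separate, relaxed molecules of the two sides at ωB97M-V/def2-TZVP//B3LYP-D3(BJ)/def2-SVP in the gas phase. The blind forecast of -28.0 kcal/mol for the reaction energy in electronic energy between the separate, relaxed molecules of the two sides at ωB97M-V/def2-TZVP//B3LYP-D3(BJ)/def2-SVP in the gas phase was 7.3 kcal/mol too high.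

A chemist planning a reaction rarely stops at bare electronic energy, so take the other kinds in turn. With zero-point energy included, the saddle point has a 28.4 kcal/mol barrier in electronic energy with zero-point energy above the reactant at its lowest located minimum at ωB97M-V/def2-TZVP//B3LYP-D3(BJ)/def2-SVP in the gas phase. Enthalpy brings a 29.3 kcal/mol barrier in enthalpy above the reactant at its lowest located minimum at ωB97M-V/def2-TZVP//B3LYP-D3(BJ)/def2-SVP in the gas phase. Free energy brings a 26.3 kcal/mol barrier in free energy (harmonic, 1 atm) above the reactant at its lowest located minimum at ωB97M-V/def2-TZVP//B3LYP-D3(BJ)/def2-SVP in the gas phase, and the low-mode treatment brings a 27.1 kcal/mol barrier in free energy (low modes after Grimme, 1 atm) above the reactant at its lowest located minimum at ωB97M-V/def2-TZVP//B3LYP-D3(BJ)/def2-SVP in the gas phase.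

The standard state of a free energy for a dissolved species is the reference concentration at which that species is counted, a fixed molarity in place of a fixed gas pressure. On that footing the step has a 26.3 kcal/mol barrier in free energy (harmonic, 1 M) above the reactant at its lowest located minimum at ωB97M-V/def2-TZVP//B3LYP-D3(BJ)/def2-SVP in the gas phase, and also a 27.1 kcal/mol barrier in free energy (low modes after Grimme, 1 M) above the reactant at its lowest located minimum at ωB97M-V/def2-TZVP//B3LYP-D3(BJ)/def2-SVP in the gas phase. Seen from the method that supplied the geometries, going from electronic energy to free energy (harmonic, 1 M) at B3LYP-D3(BJ)/def2-SVP in the gas phase lowers the barrier, counted from the reactant at its lowest located minimum, by 6.2 kcal/mol.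

Now the structures stay put and only the method changes. With the saddle point and the minima on both sides kept as optimised at B3LYP-D3(BJ)/def2-SVP, the barrier in electronic energy above the reactant at its lowest located minimum in the gas phase comes to 44.4 kcal/mol at B3LYP-D3(BJ)/def2-SVP, 35.9 kcal/mol at M06-2X/6-311+G(d,p), 42.6 kcal/mol at PBE0-D3(BJ)/def2-TZVP, 44.0 kcal/mol at ωB97X-D/def2-SVP and 32.4 kcal/mol at ωB97M-V/def2-TZVP. Taking the methods one at a time, set against B3LYP-D3(BJ)/def2-SVP, M06-2X/6-311+G(d,p)//B3LYP-D3(BJ)/def2-SVP lowers the barrier, counted from the reactant at its lowest located minimum, by 8.4 kcal/mol, both in electronic energy in the gas phase. For the next one, set against B3LYP-D3(BJ)/def2-SVP, PBE0-D3(BJ)/def2-TZVP//B3LYP-D3(BJ)/def2-SVP lowers the barrier, counted from the reactant at its lowest located minimum, by 1.8 kcal/mol, both in electronic energy in the gas phase. Finally, set against B3LYP-D3(BJ)/def2-SVP, ωB97X-D/def2-SVP//B3LYP-D3(BJ)/def2-SVP moves the barrier, counted from the reactant at its lowest located minimum, by 0.3 kcal/mol, which counts as about the same, both in electronic energy in the gas phase.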